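A: Which bonds have to be made and broken in this step? `CC(=O)c1ccc([CH2:7][CH2:4][S@:8](C)=[O:6])cc1>>CC(=O)c1ccc([CH:7]=[CH2:4])cc1.C[S:8][OH:6]`. As drawn, from left to right, this step is a sulfoxide syn elimination.

B: Three bonds are drawn as made or broken: H7-O6 forms, H7-C7 breaks and C4-S8 breaks. H7 passes from C7 to O6, and C7-C4 rises to a double bond. Now look at the reactant, `CC(=O)c1ccc([CH2:7][CH2:4][S@:8](C)=[O:6])cc1`. It is a sulfoxide in which S8 bears a methyl group and O6, and a two-carbon chain links S8 to a benzene ring. The configuration at S8 is drawn as defined. C4 is the methylene bonded to S8, and C7 is the methylene bonded to the ring, with H7 as one of its two hydrogens. An acetyl group stands para to C7 on the ring. One molecule gives two. In the alkene `[CH2:4]=[CH:7]c1ccc(C(C)=O)cc1`, C7 is the vinyl carbon bonded to the ring and C4 is the terminal methylene. The other product, `C[S:8][OH:6]`, is methanesulfenic acid: S8 bears its methyl group and is singly bonded to O6, which now carries the former H7.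

Barriers are told in electronic energy, at B3LYP-D3(BJ)/def2-SVP; a solvent model enters by single points alone, on the geometries optimised in the gas phase; as its zero a barrier has the reactant at its lowest located minimum. This step's barrier is 22.8 kcal/mol in the gas phase and 24.6 kcal/mol in a conductor-like polarizable continuum model of acetonitrile; that makes a shift of +1.8 kcal/mol. Across the 106 steps counted in this class, the median of the shifts is +2.0 kcal/mol, and +0.8 kcal/mol to +3.0 kcal/mol is the span of eight in ten; this step belongs to those counted and lies within that span. For a further step that belongs to this class, to get the barrier in the conductor-like model of acetonitrile, add 2.0 kcal/mol to the one in the gas phase; the margin on that is 1.2 kcal/mol (so far does the span reach from its median); the margin tells how well the one medium's barrier can stand in for the other's, nothing on the continuum model's accuracy; the margin of this class is larger than half of its median shift (1.2 kcal/mol against 2.0 kcal/mol): in eight of ten counted steps the barrier shifts the same way, by +0.8 kcal/mol at one end and +3.0 kcal/mol at the other. Taking this step as the case, 22.8 kcal/mol plus 2.0 kcal/mol is 24.8 kcal/mol; the calculation in the conductor-like model of acetonitrile gives 24.6 kcal/mol, so that 0.2 kcal/mol lies between the two, inside the margin; had nothing been added, 1.8 kcal/mol would lie between the two. On the same geometries the more reliable ωB97M-V/def2-TZVP gives this step a gas-phase barrier of 33.7 kcal/mol.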